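Two molecules stand on the left of `O=C1CC[N+:6](=[CH2:8])[N-:4]1.C[C:5](C=O)=[CH2:7]>>C[C@@:5]1(C=O)[N:4]2C(=O)CC[N:6]2[CH2:8][CH2:7]1`. In the five-membered ring of `[CH2:8]=[N+:6]1CCC(=O)[N-:4]1`, N4 carries a formal negative charge and is bonded to the ring carbonyl carbon. Its ring neighbour N6 carries a formal positive charge and a double bond to the methylene carbon C8. In `[CH2:7]=[C:5](C)C=O`, C5 bears a methyl group and a formyl group and is double-bonded to the methylene carbon C7. The step drawn here, read from left to right, is a 1,3-dipolar cycloaddition of an azomethine imine to an alkene. C8-C7 and N4-C5 form as new bonds, while C8-N6 and C7-C5 each drop to a single bond. The product holds two five-membered rings that share the nitrogen-nitrogen bond. In it, C5 is bonded to the methyl group, the formyl group, N4 and C7.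

From the structures one would expect the formyl group to activate C7 and not C5, and the new bond to C5 would form at the least electrophilic end of the alkene. The forecaster reasoned that the methyl group on C5 would resist pyramidalization. It reasoned that the quaternary centre would be built in the rate-determining step. Both should raise the barrier above that of an unsubstituted acrylic partner. The forecaster reasoned that two pi bonds becoming two sigma bonds would make the step strongly downhill. It reasoned that the lost delocalization of the dipole would eat part of that gain. The new fused bicycle and the quaternary carbon should take a further part. A clearly exothermic but not extreme value would be the result.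

How high the climb is depends on a convention: unless something else is named, barriers are counted from the separated molecules and given in electronic energy, in the gas phase, at ωB97M-V/def2-TZVP//B3LYP-D3(BJ)/def2-SVP. The calculation gives a barrier that comes to 3.9 kcal/mol in electronic energy above the separated molecules at ωB97M-V/def2-TZVP//B3LYP-D3(BJ)/def2-SVP in the gas phase. The blind forecast of 15.0 kcal/mol for the barrier in electronic energy above the separated molecules at ωB97M-V/def2-TZVP//B3LYP-D3(BJ)/def2-SVP in the gas phase proved 11.1 kcal/mol too high.

The zero-point correction yields a barrier that comes to 5.6 kcal/mol in electronic energy with zero-point energy above the separated molecules at ωB97M-V/def2-TZVP//B3LYP-D3(BJ)/def2-SVP in the gas phase. Enthalpy gives a barrier that comes to 4.9 kcal/mol in enthalpy above the separated molecules at ωB97M-V/def2-TZVP//B3LYP-D3(BJ)/def2-SVP in the gas phase. The step to free energy brings a barrier that comes to 19.1 kcal/mol in free energy (harmonic, 1 atm) above the separated molecules at ωB97M-V/def2-TZVP//B3LYP-D3(BJ)/def2-SVP in the gas phase. The treatment of low modes after Grimme places the entropy of each vibration between that of a harmonic oscillator and that of a free rotor, closer to the rotor the softer the vibration, and it keeps zero-point energy and enthalpy harmonic. That treatment yields a barrier that comes to 19.2 kcal/mol in free energy (low modes after Grimme, 1 atm) above the separated molecules at ωB97M-V/def2-TZVP//B3LYP-D3(BJ)/def2-SVP in the gas phase. A change of standard state brings a barrier that comes to 17.2 kcal/mol in free energy (harmonic, 1 M) above the separated molecules at ωB97M-V/def2-TZVP//B3LYP-D3(BJ)/def2-SVP in the gas phase. With both treatments the saddle point stands at a barrier that comes to 17.3 kcal/mol in free energy (low modes after Grimme, 1 M) above the separated molecules at ωB97M-V/def2-TZVP//B3LYP-D3(BJ)/def2-SVP in the gas phase.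

A second zero lies at the reactant end of the path, with a barrier that comes to 12.1 kcal/mol in electronic energy above the complex of the two partners at ωB97M-V/def2-TZVP//B3LYP-D3(BJ)/def2-SVP in the gas phase. The same start gives a barrier that comes to 14.5 kcal/mol in free energy (harmonic, 1 M) above the complex of the two partners at ωB97M-V/def2-TZVP//B3LYP-D3(BJ)/def2-SVP in the gas phase.

The path closes with a -25.0 kcal/mol reaction energy in electronic energy between the minima at the two ends of the path at B3LYP-D3(BJ)/def2-SVP in the gas phase. The step shows a -30.2 kcal/mol reaction energy in electronic energy between the minima at the two ends of the path at ωB97M-V/def2-TZVP//B3LYP-D3(BJ)/def2-SVP in the gas phase. The calculation also has a -42.0 kcal/mol reaction energy in electronic energy between the separate, relaxed molecules of the two sides at ωB97M-V/def2-TZVP//B3LYP-D3(BJ)/def2-SVP in the gas phase. The blind forecast of -31.0 kcal/mol for the reaction energy in electronic energy between the separate, relaxed molecules of the two sides at ωB97M-V/def2-TZVP//B3LYP-D3(BJ)/def2-SVP in the gas phase proved 11.0 kcal/mol too high.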